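The bonds to be made in `CC/[CH:5]=[N+:2](/C)[O-:4].C[C:7]#[C:8]CC#N>>CC[C@@H:5]1[N:2](C)[O:4][C:8](CC#N)=[C:7]1C` are C5-C7, which joins the nitrone carbon to one end of the alkyne, and O4-C8, which joins the nitrone oxygen to the other end; none is drawn as broken outright. One reactant is a nitrone. Its C5 carries a hydrogen and an ethyl group and is double-bonded to N2, and N2 bears a methyl group, a formal positive charge and O4, which holds a formal negative charge. The other reactant is an internal alkyne with a nitrile at the far end of its chain. Its C7 bears a methyl group, and its C8 bears a methylene group that leads to the cyano group. The double bond C5-N2 drops to a single bond, and the triple bond C7-C8 becomes a double bond. The product holds a new five-membered ring, closed through C5, N2, O4, C8 and C7. In that ring the formal charges on N2 and O4 are gone, and C5 is a saturated stereocentre.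

This reaction's class has a card (a summary in numbers, counted over reactions of one class), which rests on 57 reactions of our own computing; each is, as drawn, a 1,3-dipolar cycloaddition of a nitrone to an alkyne; these reactions all pair a nitrone with a disubstituted alkyne. The setting: electronic energy, ωB97M-V/def2-TZVP//B3LYP-D3(BJ)/def2-SVP, the gas phase; a barrier is measured from the separated molecules. Half of the card's barriers lie under 12.0 kcal/mol, half over it; the middle eight tenths reach from 6.5 kcal/mol to 14.5 kcal/mol. For a member left out, the estimate by the others' median lies 2.3 kcal/mol from its calculated barrier on the mean; it comes within two kcal/mol for 61% of the members. This reaction's own estimate, made without it, is 11.9 kcal/mol. This reaction's own calculation finds a barrier of 13.3 kcal/mol. This barrier lies inside the span in which eight of ten of the card's barriers lie. Estimate and calculation lie 1.4 kcal/mol apart, the estimate too low; on the mean the card errs by 2.3 kcal/mol, so this miss is the smaller. At the saddle point, C5-C7: between 2.07 Å and 2.28 Å in eight of ten of the card's reactions, 2.20 Å by the card's estimate, 2.21 Å in the calculation; O4-C8: between 2.02 Å and 2.32 Å in eight of ten of the card's reactions, 2.12 Å by the card's estimate, 2.12 Å in the calculation.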